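The step as drawn is `C[C:1](=O)[O:2]/[C:8](C)=[N:7]/c1ccco1>>C[C:1](=O)[N:7](c1ccco1)[C:8](C)=[O:2]`.

In the reactant, C1 carries a methyl group and a carbonyl oxygen, and O2 links it to C8. C8 carries a methyl group of its own and a double bond to N7. N7 carries a furan ring, attached through the ring carbon next to the ring oxygen.

Which bonds change across the arrow? N7-C1 forms and O2-C1 breaks, so the acetyl group that began on O2 ends up on N7. C8-O2 rises to a double bond, and C8-N7 drops to a single bond. In the product, N7 holds two acetyl groups and the furan ring.

As drawn, from left to right, this step is a Mumm rearrangement.

What, then, is the barrier of this step? How high does the saddle point stand, from which minimum is the climb counted, and how far does the value move with the level of theory and with the surrounding medium?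

The level is ωB97M-V/def2-TZVP//B3LYP-D3(BJ)/def2-SVP in the gas phase and the energies are given in electronic energy, unless something else is named; a barrier is counted from the reactant at its lowest located minimum. For the climb to the saddle point, the calculation gives a barrier of 19.6 kcal/mol in electronic energy above the reactant at its lowest located minimum at ωB97M-V/def2-TZVP//B3LYP-D3(BJ)/def2-SVP in the gas phase.

From where else can the count start? The path through this saddle point ends on the reactant side in a minimum, and that point serves as a starting point of its own. The same saddle point then has a barrier of 18.4 kcal/mol in electronic energy above the minimum at the reactant end of the path at ωB97M-V/def2-TZVP//B3LYP-D3(BJ)/def2-SVP in the gas phase.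

What does the level of theory do to the count? With the saddle point and the minima on both sides kept as optimised at B3LYP-D3(BJ)/def2-SVP, the barrier in electronic energy above the reactant at its lowest located minimum in the gas phase comes to 19.3 kcal/mol at B3LYP-D3(BJ)/def2-SVP, 19.3 kcal/mol at B3LYP-D3(BJ)/6-31G(d), 19.0 kcal/mol at PBE0-D3(BJ)/def2-SVP, 18.2 kcal/mol at PBE0-D3(BJ)/def2-TZVP and 19.6 kcal/mol at ωB97M-V/def2-TZVP.

How far does each level stand from the one that made the geometries? Beginning with the first comparison, going from B3LYP-D3(BJ)/def2-SVP to B3LYP-D3(BJ)/6-31G(d)//B3LYP-D3(BJ)/def2-SVP, in electronic energy in the gas phase, moves the barrier, counted from the reactant at its lowest located minimum, by 0.0 kcal/mol, which counts as about the same. Next, going from B3LYP-D3(BJ)/def2-SVP to PBE0-D3(BJ)/def2-SVP//B3LYP-D3(BJ)/def2-SVP, in electronic energy in the gas phase, moves the barrier, counted from the reactant at its lowest located minimum, by 0.3 kcal/mol, which counts as about the same. Then, going from B3LYP-D3(BJ)/def2-SVP to PBE0-D3(BJ)/def2-TZVP//B3LYP-D3(BJ)/def2-SVP, in electronic energy in the gas phase, lowers the barrier, counted from the reactant at its lowest located minimum, by 1.1 kcal/mol.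

And the medium around the molecule? Two solvents and two continuum models come into the comparison. For the first solvent, going from the gas phase to a conductor-like polarizable continuum model of acetonitrile at B3LYP-D3(BJ)/def2-SVP, in electronic energy, moves the barrier, counted from the reactant at its lowest located minimum, by 0.5 kcal/mol, which counts as about the same. With the other model of that solvent, going from the gas phase to the SMD (solvation model based on density) continuum model of acetonitrile at B3LYP-D3(BJ)/def2-SVP, in electronic energy, lowers the barrier, counted from the reactant at its lowest located minimum, by 1.5 kcal/mol. For the second solvent, going from the gas phase to a conductor-like polarizable continuum model of toluene at B3LYP-D3(BJ)/def2-SVP, in electronic energy, moves the barrier, counted from the reactant at its lowest located minimum, by 0.3 kcal/mol, which counts as about the same. With the other model of that solvent, going from the gas phase to the SMD (solvation model based on density) continuum model of toluene at B3LYP-D3(BJ)/def2-SVP, in electronic energy, lowers the barrier, counted from the reactant at its lowest located minimum, by 1.6 kcal/mol.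

Where does the step lead? The calculation finds a -12.8 kcal/mol reaction energy in electronic energy between the minima at the two ends of the path at B3LYP-D3(BJ)/def2-SVP in the gas phase. The step has a -13.9 kcal/mol reaction energy in electronic energy between the minima at the two ends of the path at ωB97M-V/def2-TZVP//B3LYP-D3(BJ)/def2-SVP in the gas phase.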